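Note to self, one step, one molecule. Groups first, as drawn in `C[N:3]1C[C:4](O)=[N:9][C:8]1=O>>C[N:3]1C[C@@:4]1(O)[N:9]=[C:8]=O`: a methyl group on N3, a hydroxyl group on C4, a carbonyl oxygen on C8, and a methylene carbon between N3 and C4. A carbon-nitrogen bond forms, a carbon-nitrogen bond breaks, a carbon-nitrogen single bond becomes a double bond and a carbon-nitrogen double bond becomes a single bond: this step and the other members of its class, steps that start from one molecule, taken from a public data set and computed anew, share this pattern of bonds. Of a structure only the changing bonds, and which of them have an atom in common, decide on membership; 10 non-hydrogen atoms is the largest member's size.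

The reactant is a five-membered ring made of N3, the methylene carbon, C4, N9 and C8, with no formal charges drawn on either side of the step. C8 is the carbonyl carbon, bonded to both ring nitrogens, and C4 is double-bonded to N9. N3 and C4 share the methylene carbon as a neighbour, so N3-C4 forms between two atoms of the ring that are not bonded in the reactant. N3-C8 breaks, which opens the five-membered ring. C4-N9 drops to a single bond, and C8-N9 rises to a double bond. At the saddle point the reacting atoms form a ring of four atoms.

The product has a new three-membered ring of N3, the methylene carbon and C4. C4 is now a stereocentre in that ring, bearing the hydroxyl group and N9, and N9, C8 and the oxygen make up an isocyanate group.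

Counted from the minimum at the reactant end of the path: electronic energies, gas phase, geometries from B3LYP-D3(BJ)/def2-SVP throughout. Between M06-2X/def2-TZVP and ωB97M-V/def2-TZVP this step's barrier moves by +0.1 kcal/mol: from 66.0 kcal/mol to 66.1 kcal/mol. Among the 116 steps of its class computed alike the median move is -1.6 kcal/mol; between -2.4 kcal/mol and -0.6 kcal/mol lie eight of ten: this step lies over the upper end of that span. For a next step of this class computed alike: add the class's median to the barrier at M06-2X/def2-TZVP and allow for 1.0 kcal/mol: in eight of ten or more of these steps the sum lay that near the barrier at ωB97M-V/def2-TZVP. On this step itself the barrier at M06-2X/def2-TZVP lies 0.1 kcal/mol from the one at ωB97M-V/def2-TZVP; the median added brings it to 64.4 kcal/mol, 1.7 kcal/mol away: outside the allowance; on this step the median added makes the miss larger, not smaller. The 116 steps counted include this step.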